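How far along its path does the saddle point of this step lie, and where does that place the step among the steps of its class?

The groups at the reacting atoms can be read off the reaction as drawn, `N#CC[C:7](=[O:8])[CH:4]=[C:1]=[O:2].C[C:6](C(F)(F)F)=[O:9]>>C[C@:6]1(C(F)(F)F)[O:8][C:7](CC#N)=[CH:4][C:1](=[O:2])[O:9]1`. In `N#CC[C:7](=[O:8])[CH:4]=[C:1]=[O:2]`, C1 is the ketene carbon: it carries O2 by a double bond and is joined to C4 by a second double bond. C4 bears one hydrogen and no other substituent, and it links C1 to C7. C7 is a ketone carbon with O8 as its carbonyl oxygen, and its remaining substituent is a methylene group that bears the cyano group. In `C[C:6](=[O:9])C(F)(F)F`, C6 is a carbonyl carbon, double-bonded to O9, and it bears a methyl group and a trifluoromethyl group.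

As drawn, from left to right, this step is a [4+2] cycloaddition of an alpha-oxoketene with a carbonyl compound to a 1,3-dioxin-4-one.

The ketene brings the chain O8, C7, C4, C1 to the reaction, and the carbonyl compound brings C6 and O9. Two bonds form, O8-C6 and C1-O9, and each of them runs between the two molecules. No bond is drawn as breaking; every other change is a change of bond order within one molecule. C7-C4 rises to a double bond. O8-C7 drops to a single bond. C4-C1 drops to a single bond. C6-O9 drops to a single bond. O2 stays on C1 as a carbonyl oxygen.

The product is `C[C@@:6]1(C(F)(F)F)[O:9][C:1](=[O:2])[CH:4]=[C:7](CC#N)[O:8]1`, and it holds a six-membered ring. Going round that ring, the atoms are C6, O8, C7, C4, C1 and O9, and O9 closes back onto C6. C6 now carries four single bonds, to the methyl group, the trifluoromethyl group, O8 and O9, and it is drawn as a stereocentre. C7 keeps its methylene group with the cyano group, and C4 keeps its hydrogen. C1 carries O2 and the ring oxygen O9. None of the bonds that change lies in the cyano, methyl or trifluoromethyl group.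

At B3LYP-D3(BJ)/def2-SVP in the gas phase: electronic energies, counted from the complex of the two partners; a bond's progress is the share made of its change in Wiberg bond order between the path's two ends. The step has a barrier of 5.3 kcal/mol and a reaction energy of -21.1 kcal/mol. The saddle point in numbers: O8-C6 2.04 Å (bond order 0.24) and C1-O9 2.00 Å (bond order 0.26). At the saddle point the two forming bonds have come 26% of their way on the mean; its class, 91 steps computed alike, has a median of 24%, with eight of ten from 21% to 31%: this step lies inside that span. Up to a reaction energy of -23.1 kcal/mol, their median, these steps make up the more downhill half, with saddle points at a median of 23%; the other half at 27%: in this class the bonds have come less far at the saddle points of the more downhill steps; this step is of the less downhill half. Its class beside two others computed alike, in the order of their median reaction energies; each gives that median and the median of how far the bonds have come at the saddle points: a loss of carbon dioxide from a dioxazolone to an isocyanate (the Lossen type), 206 steps: -46.1 kcal/mol, 45%; this step's class, 91 steps: -23.1 kcal/mol, 24%; an ester pyrolysis (syn elimination of an acid from a carboxylic or carbonic ester), 68 steps: +9.2 kcal/mol, 53%. A next step of this step's class has 7 points to allow for around the class's median: eight of ten or more of its steps keep within that; less far the more downhill that next step is.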